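Notes to self on this step: `CS(=O)(=O)[C:2]([CH:8]=[CH2:6])=[CH2:5].COCC[CH:1]=[O:4]>>COCC[C@@H:1]1[CH2:6][CH:8]=[C:2](S(C)(=O)=O)[CH2:5][O:4]1`. On the four-carbon side, C2 carries the methylsulfonyl group and stands between C5, a methylene end, and C8, which is bonded to the other methylene end, C6. On the other side, C1 is the aldehyde carbon, bonded to O4 and carrying the methoxyethyl chain. Two bonds must form: C6-C1 and C5-O4. C8-C2 rises to a double bond. C6-C8 drops to a single bond, C2-C5 drops to a single bond, and C1-O4 drops to a single bond. The product ring holds six atoms, one of them O4.

As drawn, from left to right, this step is a hetero-Diels-Alder reaction of a diene with a heterodienophile.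

The transition state on this path is exo, its reacting atoms forming a ring of six atoms.

The forecaster reasoned that the sulfonyl group would drain electron density from the diene, the wrong direction for a carbonyl partner. It reasoned that the alkyl aldehyde was unactivated, so neither partner should be especially willing. For the energy of the whole step, the forecaster reasoned that two pi bonds would give way to two sigma bonds, and that a strong carbon-oxygen single bond would be gained. It expected the diene's lost conjugation to be partly repaid by conjugation of the product alkene with the sulfonyl group. It also expected the strength of the carbonyl pi bond to temper the energy release.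

So how high is the climb? What follows is electronic energy at ωB97M-V/def2-TZVP on geometries from B3LYP-D3(BJ)/def2-SVP in the gas phase, with each barrier counted from the separated molecules, wherever nothing else is named. The calculation finds a barrier of 20.3 kcal/mol at ωB97M-V/def2-TZVP//B3LYP-D3(BJ)/def2-SVP in the gas phase, in electronic energy, above the separated molecules. The blind forecast of 29.0 kcal/mol for the barrier in electronic energy above the separated molecules at ωB97M-V/def2-TZVP//B3LYP-D3(BJ)/def2-SVP in the gas phase lies 8.7 kcal/mol over the calculated value.

Now the kind of energy, one term at a time. Zero-point energy is the vibrational energy a molecule keeps even in its lowest state. With that term in place, the saddle point stands at a barrier of 23.0 kcal/mol at ωB97M-V/def2-TZVP//B3LYP-D3(BJ)/def2-SVP in the gas phase, in electronic energy with zero-point energy, above the separated molecules. Next comes a barrier of 21.9 kcal/mol at ωB97M-V/def2-TZVP//B3LYP-D3(BJ)/def2-SVP in the gas phase, in enthalpy, above the separated molecules. Free energy brings a barrier of 36.9 kcal/mol at ωB97M-V/def2-TZVP//B3LYP-D3(BJ)/def2-SVP in the gas phase, in free energy (harmonic, 1 atm), above the separated molecules. The treatment of the low modes gives a barrier of 37.7 kcal/mol at ωB97M-V/def2-TZVP//B3LYP-D3(BJ)/def2-SVP in the gas phase, in free energy (low modes after Grimme, 1 atm), above the separated molecules. The standard state then enters, with a barrier of 35.0 kcal/mol at ωB97M-V/def2-TZVP//B3LYP-D3(BJ)/def2-SVP in the gas phase, in free energy (harmonic, 1 M), above the separated molecules. Both changes at once leave a barrier of 35.8 kcal/mol at ωB97M-V/def2-TZVP//B3LYP-D3(BJ)/def2-SVP in the gas phase, in free energy (low modes after Grimme, 1 M), above the separated molecules.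

Now the level of theory. Level after level on the same structures (the saddle point and the minima on both sides, from B3LYP-D3(BJ)/def2-SVP), the barrier in electronic energy above the separated molecules in the gas phase reads 13.5 kcal/mol at B3LYP-D3(BJ)/def2-SVP, 18.7 kcal/mol at B3LYP-D3(BJ)/def2-TZVP, 15.8 kcal/mol at PBE0-D3(BJ)/def2-TZVP, 20.0 kcal/mol at ωB97X-D/6-311+G(d,p) and 20.3 kcal/mol at ωB97M-V/def2-TZVP. Against the geometry's own level, in electronic energy in the gas phase, the change from B3LYP-D3(BJ)/def2-SVP to B3LYP-D3(BJ)/def2-TZVP//B3LYP-D3(BJ)/def2-SVP raises the barrier, counted from the separated molecules, by 5.2 kcal/mol. Likewise, in electronic energy in the gas phase, the change from B3LYP-D3(BJ)/def2-SVP to PBE0-D3(BJ)/def2-TZVP//B3LYP-D3(BJ)/def2-SVP raises the barrier, counted from the separated molecules, by 2.3 kcal/mol. The third comparison is of the same sort: in electronic energy in the gas phase, the change from B3LYP-D3(BJ)/def2-SVP to ωB97X-D/6-311+G(d,p)//B3LYP-D3(BJ)/def2-SVP raises the barrier, counted from the separated molecules, by 6.5 kcal/mol.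

Finally, where the step leads. This step ends on a -19.7 kcal/mol reaction energy at ωB97M-V/def2-TZVP//B3LYP-D3(BJ)/def2-SVP in the gas phase, in electronic energy, between the minima at the two ends of the path. Its path also shows a -16.8 kcal/mol reaction energy at B3LYP-D3(BJ)/def2-SVP in the gas phase, in electronic energy, between the minima at the two ends of the path. The step further has a -31.5 kcal/mol reaction energy at ωB97M-V/def2-TZVP//B3LYP-D3(BJ)/def2-SVP in the gas phase, in electronic energy, between the separate, relaxed molecules of the two sides. The blind forecast of -18.0 kcal/mol for the reaction energy in electronic energy between the separate, relaxed molecules of the two sides at ωB97M-V/def2-TZVP//B3LYP-D3(BJ)/def2-SVP in the gas phase lies 13.5 kcal/mol over the calculated value.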